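Take the reaction as drawn: `Br[C:5]([CH:7]=[CH2:1])=[CH2:3].O=[N+]([O-])c1ccc(C[CH:2]=[O:9])cc1>>O=[N+]([O-])c1ccc(C[C@@H:2]2[CH2:3][C:5](Br)=[CH:7][CH2:1][O:9]2)cc1`. Bromine sits on C5, which is bonded to C3 and to C7, while C3 and C1 are unsubstituted methylene ends. In the other molecule, C2 is the aldehyde carbon, double-bonded to O9, and a methylene group links C2 to a benzene ring that carries a nitro group in the para position.

As drawn, from left to right, this step is a hetero-Diels-Alder reaction of a diene with a heterodienophile.

Two bonds form, C3-C2 and C1-O9, and a six-membered ring closes. C2-O9 drops to a single bond, C5-C7 rises to a double bond, and C3-C5 and C7-C1 each drop to a single bond. What has to be known before anyone quotes a barrier for this step? How high is the saddle point, counted from what, in which kind of energy, and by which method?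

A number needs its terms named. Here, unless something else is named, barriers are counted from the separated molecules and given in electronic energy, in the gas phase, at ωB97M-V/def2-TZVP//B3LYP-D3(BJ)/def2-SVP. The path computed for this step runs through the endo saddle point. For this saddle point the calculation gives a barrier that comes to 24.0 kcal/mol above the separated molecules, in electronic energy at ωB97M-V/def2-TZVP//B3LYP-D3(BJ)/def2-SVP in the gas phase.

Is a bare electronic figure enough? With zero-point energy comes a barrier that comes to 26.1 kcal/mol above the separated molecules, in electronic energy with zero-point energy at ωB97M-V/def2-TZVP//B3LYP-D3(BJ)/def2-SVP in the gas phase. Enthalpy brings a barrier that comes to 25.2 kcal/mol above the separated molecules, in enthalpy at ωB97M-V/def2-TZVP//B3LYP-D3(BJ)/def2-SVP in the gas phase. What about free energy? The harmonic treatment yields a barrier that comes to 40.1 kcal/mol above the separated molecules, in free energy (harmonic, 1 atm) at ωB97M-V/def2-TZVP//B3LYP-D3(BJ)/def2-SVP in the gas phase. And can the low modes be trusted as they stand? Treated after Grimme, they yield a barrier that comes to 41.0 kcal/mol above the separated molecules, in free energy (low modes after Grimme, 1 atm) at ωB97M-V/def2-TZVP//B3LYP-D3(BJ)/def2-SVP in the gas phase.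

For a dissolved species, the standard state is the fixed concentration at which its free energy is quoted. With the concentration as the reference, the values are a barrier that comes to 38.2 kcal/mol above the separated molecules, in free energy (harmonic, 1 M) at ωB97M-V/def2-TZVP//B3LYP-D3(BJ)/def2-SVP in the gas phase and a barrier that comes to 39.1 kcal/mol above the separated molecules, in free energy (low modes after Grimme, 1 M) at ωB97M-V/def2-TZVP//B3LYP-D3(BJ)/def2-SVP in the gas phase.

Does the figure depend on the method? On the geometries optimised at B3LYP-D3(BJ)/def2-SVP, the saddle point's and those of the minima on both sides, the barrier in electronic energy above the separated molecules in the gas phase comes to 16.8 kcal/mol at B3LYP-D3(BJ)/def2-SVP, 18.7 kcal/mol at PBE0-D3(BJ)/def2-TZVP, 24.6 kcal/mol at ωB97X-D/def2-TZVP and 24.0 kcal/mol at ωB97M-V/def2-TZVP. Set against the geometry's own level, in electronic energy in the gas phase, the change from B3LYP-D3(BJ)/def2-SVP to PBE0-D3(BJ)/def2-TZVP//B3LYP-D3(BJ)/def2-SVP raises the barrier, counted from the separated molecules, by 1.9 kcal/mol. Likewise, in electronic energy in the gas phase, the change from B3LYP-D3(BJ)/def2-SVP to ωB97X-D/def2-TZVP//B3LYP-D3(BJ)/def2-SVP raises the barrier, counted from the separated molecules, by 7.8 kcal/mol.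

What happens once a continuum surrounds the molecules? At B3LYP-D3(BJ)/def2-SVP, in electronic energy, a conductor-like polarizable continuum model of acetonitrile in place of the gas phase raises the barrier, counted from the separated molecules, by 2.9 kcal/mol, and at B3LYP-D3(BJ)/def2-SVP, in electronic energy, the SMD (solvation model based on density) continuum model of acetonitrile in place of the gas phase raises the barrier, counted from the separated molecules, by 2.6 kcal/mol. For the other solvent, at B3LYP-D3(BJ)/def2-SVP, in electronic energy, a conductor-like polarizable continuum model of toluene in place of the gas phase raises the barrier, counted from the separated molecules, by 1.5 kcal/mol, and at B3LYP-D3(BJ)/def2-SVP, in electronic energy, the SMD (solvation model based on density) continuum model of toluene in place of the gas phase raises the barrier, counted from the separated molecules, by 1.5 kcal/mol.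

Where does the step lead? The path has a reaction energy of -20.5 kcal/mol between the minima at the two ends of the path, in electronic energy at B3LYP-D3(BJ)/def2-SVP in the gas phase. The step also shows a reaction energy of -21.7 kcal/mol between the minima at the two ends of the path, in electronic energy at ωB97M-V/def2-TZVP//B3LYP-D3(BJ)/def2-SVP in the gas phase.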